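Which bonds have to be made and broken in `Cl[C:4]([CH:5]=[CH2:3])=[CH2:6].C/[CH:8]=[CH:1]/C=O>>C[C@H:8]1[CH2:6][C:4](Cl)=[CH:5][CH2:3][C@@H:1]1C=O`? C3-C1 and C6-C8 form, and these are the two new bonds. Nothing is cut outright: C3-C5, C4-C6 and C1-C8 each drop to a single bond, and C5-C4 rises to a double bond. As drawn, from left to right, this step is a Diels-Alder reaction.

Reading the product: C1, C3, C5, C4, C6 and C8 close a six-membered ring. Chlorine stays on C4, which carries the ring double bond to C5. The formyl group stays on C1 and the methyl group on C8, and both of these ring carbons are stereocentres in the drawn product. The saddle point in the calculation is endo, with the formyl group s-cis to the reacting C1-C8 double bond.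

That is one saddle point, yet several numbers can carry the name barrier. What is the zero of the count? What happens to the number when the same structures go to other levels? And what happens when a medium comes in?

Anything I quote needs its convention: the setting, unless another is named: electronic energy, ωB97M-V/def2-TZVP//B3LYP-D3(BJ)/def2-SVP, the gas phase, with a barrier measured from the separated molecules. Under that convention the step faces a 19.6 kcal/mol barrier above the separated molecules, in electronic energy at ωB97M-V/def2-TZVP//B3LYP-D3(BJ)/def2-SVP in the gas phase.

The two molecules also form a complex at the reactant end of the path, and that gives a second zero. From that complex the calculation has a 19.4 kcal/mol barrier above the complex of the two partners, in electronic energy at ωB97M-V/def2-TZVP//B3LYP-D3(BJ)/def2-SVP in the gas phase. How far apart do the two zeros lie at the level of the geometry? Here, counted from the complex of the two partners the barrier in electronic energy at B3LYP-D3(BJ)/def2-SVP in the gas phase is 1.6 kcal/mol higher than counted from the separated molecules. Keep basis-set superposition in mind: with a double-zeta basis, partners that sit close use each other's basis functions, so the complex and the saddle point both come out a few kcal/mol too low relative to the separated molecules.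

Now the level of theory, the next thing to pin down in these notes. Keeping the structures of the saddle point and of the minima on both sides as B3LYP-D3(BJ)/def2-SVP gave them, the barrier in electronic energy above the separated molecules in the gas phase is 12.7 kcal/mol at B3LYP-D3(BJ)/def2-SVP, 15.2 kcal/mol at M06-2X/6-31G(d), 18.8 kcal/mol at ωB97X-D/6-311+G(d,p), 20.4 kcal/mol at ωB97X-D/def2-TZVP and 19.6 kcal/mol at ωB97M-V/def2-TZVP. Shift by shift, from B3LYP-D3(BJ)/def2-SVP to M06-2X/6-31G(d)//B3LYP-D3(BJ)/def2-SVP the barrier, counted from the separated molecules, rises by 2.5 kcal/mol; both barriers are in electronic energy in the gas phase. Likewise, from B3LYP-D3(BJ)/def2-SVP to ωB97X-D/6-311+G(d,p)//B3LYP-D3(BJ)/def2-SVP the barrier, counted from the separated molecules, rises by 6.1 kcal/mol; both barriers are in electronic energy in the gas phase. And for the last of these comparisons, from B3LYP-D3(BJ)/def2-SVP to ωB97X-D/def2-TZVP//B3LYP-D3(BJ)/def2-SVP the barrier, counted from the separated molecules, rises by 7.7 kcal/mol; both barriers are in electronic energy in the gas phase.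

The medium comes last. The barrier, counted from the separated molecules, moves by 0.1 kcal/mol on the way from the gas phase into a conductor-like polarizable continuum model of acetonitrile, at B3LYP-D3(BJ)/def2-SVP, in electronic energy: the two values count as about the same. In the second model, the barrier, counted from the separated molecules, moves by 0.3 kcal/mol on the way from the gas phase into the SMD (solvation model based on density) continuum model of acetonitrile, at B3LYP-D3(BJ)/def2-SVP, in electronic energy: the two values count as about the same. With the other solvent, the barrier, counted from the separated molecules, moves by 0.0 kcal/mol on the way from the gas phase into a conductor-like polarizable continuum model of toluene, at B3LYP-D3(BJ)/def2-SVP, in electronic energy: the two values count as about the same. And again in the second model, the barrier, counted from the separated molecules, moves by 0.3 kcal/mol on the way from the gas phase into the SMD (solvation model based on density) continuum model of toluene, at B3LYP-D3(BJ)/def2-SVP, in electronic energy: the two values count as about the same.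

Where does the step lead? The step shows a reaction energy that comes to -35.9 kcal/mol between the minima at the two ends of the path, in electronic energy at B3LYP-D3(BJ)/def2-SVP in the gas phase. The step also shows a reaction energy that comes to -39.0 kcal/mol between the minima at the two ends of the path, in electronic energy at ωB97M-V/def2-TZVP//B3LYP-D3(BJ)/def2-SVP in the gas phase.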